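In `c1ccc(-[c:9]2o[cH:4][cH:1][cH:6]2)cc1.FC(F)(F)[CH:8]=[O:3]>>FC(F)(F)[C@H:8]1[C@@:9]2(c3ccccc3)O[C@H:4]([CH:1]=[CH:6]2)[O:3]1`, two bonds have to be made: C9-C8 forms and C4-O3 forms. The double bonds of both molecules are reorganised along with them: C8-O3 drops to a single bond, C9-C6 drops to a single bond, C1-C4 drops to a single bond, and C6-C1 rises to a double bond. The structures show which atoms meet. C9 is the ring carbon that carries the phenyl group, and C8 is the aldehyde carbon that carries the trifluoromethyl group. C4 is the ring carbon bonded to hydrogen on the other side of the ring oxygen, and O3 is the aldehyde oxygen. The ring oxygen stays bonded to C9 and to C4, and in the product it bridges these two carbons. As drawn, from left to right, this step is a hetero-Diels-Alder reaction of a diene with a heterodienophile. At the saddle point the reacting atoms form a ring of six atoms, and the arrangement is exo.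

The saddle point and the minima on both sides were optimised at B3LYP-D3(BJ)/def2-SVP, and each further level named below is a single point on those geometries. Several questions are open. How high does the saddle point stand above the separated molecules? What energy lies between the two sides of the reaction? How large is the shift of the barrier at each further level? The level is B3LYP-D3(BJ)/def2-SVP in the gas phase, the energies are given in electronic energy and a barrier is counted from the separated molecules, unless something else is named. The calculation arrives at a 17.6 kcal/mol barrier at B3LYP-D3(BJ)/def2-SVP in the gas phase, in electronic energy, above the separated molecules. For the two sides of the step it yields a 1.7 kcal/mol reaction energy at B3LYP-D3(BJ)/def2-SVP in the gas phase, in electronic energy, between the separate, relaxed molecules of the two sides.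

A first single point on the saddle point gives a 17.7 kcal/mol barrier at PBE0-D3(BJ)/def2-TZVP//B3LYP-D3(BJ)/def2-SVP in the gas phase, in electronic energy, above the separated molecules. Between the two sides of the step stands a -1.7 kcal/mol reaction energy at PBE0-D3(BJ)/def2-TZVP//B3LYP-D3(BJ)/def2-SVP in the gas phase, in electronic energy, between the separate, relaxed molecules of the two sides. Set against B3LYP-D3(BJ)/def2-SVP, PBE0-D3(BJ)/def2-TZVP//B3LYP-D3(BJ)/def2-SVP moves the barrier, counted from the separated molecules, by 0.1 kcal/mol: the two values count as about the same; both barriers are in electronic energy in the gas phase.

A second single point on the saddle point yields a 20.2 kcal/mol barrier at ωB97X-D/6-311+G(d,p)//B3LYP-D3(BJ)/def2-SVP in the gas phase, in electronic energy, above the separated molecules. For the two sides of the step, the corresponding result is a -0.3 kcal/mol reaction energy at ωB97X-D/6-311+G(d,p)//B3LYP-D3(BJ)/def2-SVP in the gas phase, in electronic energy, between the separate, relaxed molecules of the two sides. Set against B3LYP-D3(BJ)/def2-SVP, ωB97X-D/6-311+G(d,p)//B3LYP-D3(BJ)/def2-SVP raises the barrier, counted from the separated molecules, by 2.6 kcal/mol; both barriers are in electronic energy in the gas phase.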